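`CO[C:8](=[O:2])[N-:7][N+:5]#[C:9]c1cccc(C(F)(F)F)c1`

On the left of the step, a methoxycarbonyl group sits on N7, with C8 as its carbonyl carbon and O2 as its carbonyl oxygen, and a phenyl ring sits on C9, carrying a trifluoromethyl group in a meta position to that link: `CO[C:8](=[O:2])[N-:7][N+:5]#[C:9]c1cccc(C(F)(F)F)c1>>CO[c:8]1[o:2][c:9](-c2cccc(C(F)(F)F)c2)[n:5][n:7]1`.

As drawn, from left to right, this step is a ring closure of an N-acyl nitrile imine to a 1,3,4-oxadiazole. The ring closes through the carbonyl oxygen of the alkoxycarbonyl group on nitrogen, not through that group's alkoxy oxygen.

The reacting part of the reactant is an open chain of five atoms, running O2, C8, N7, N5, C9, with the methoxy oxygen as a further substituent on C8. N7 bears the formal negative charge and carries no hydrogen. N5 bears the formal positive charge and is joined to C9 by a triple bond. C9 has two neighbours in the reactant, N5 and a carbon of the aryl group, and O2 has one, C8.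

The product is a neutral molecule with no formal charge on any atom, and its five-membered ring holds one oxygen and two nitrogens. The two sides are isomers. The one new bond on the product side is C9-O2, which closes the ring, and the drawing has no bond that breaks. C8-O2 drops to a single bond, and O2 is the ring oxygen of the product. N7-C8, drawn single in the reactant, gains double-bond character as a ring bond. C9-N5 drops from a triple bond to a ring bond. In the product C8 has three neighbours, the methoxy oxygen, O2 and N7, and C9 has three, a carbon of the aryl group, O2 and N5.

All energies are electronic energies in the gas phase; both levels are run on one set of geometries, from B3LYP-D3(BJ)/def2-SVP; by reaction energy is meant the difference between the reactant and the product, each at its lowest located minimum. From B3LYP-D3(BJ)/def2-SVP to B3LYP-D3(BJ)/def2-TZVP this step's reaction energy goes from -25.0 kcal/mol to -24.1 kcal/mol; the shift is +0.9 kcal/mol. Within the class, over 134 counted steps, the same change of level shifts the reaction energy by +0.9 kcal/mol in the median, by +0.1 kcal/mol to +1.4 kcal/mol in eight of ten; this step, one of those counted, lies inside that span. On a further step of the class, the class's rule gives its reaction energy at B3LYP-D3(BJ)/def2-TZVP as the one at B3LYP-D3(BJ)/def2-SVP plus 0.9 kcal/mol; the margin is 0.8 kcal/mol (how far the span above reaches from its median); such a margin covers the move from one level to the other and says nothing of the error left at the second. On this step -25.0 kcal/mol plus 0.9 kcal/mol gives -24.1 kcal/mol, which is the value computed at B3LYP-D3(BJ)/def2-TZVP to the tenth. B3LYP-D3(BJ)/def2-TZVP puts this step's reaction energy too high: on the same geometries ωB97M-V/def2-TZVP gives -35.1 kcal/mol.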